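Notes to self on one fork. Both paths start from the same pair of molecules: `C/[N+:6]([CH2-:3])=[CH:4]/c1ccccc1` and `C[C:5]#[C:9]Br`. In the nitrogen partner, N6 carries a methyl group and the formal positive charge, C3 is a methylene end with the formal negative charge, and C4 carries the phenyl group and is doubly bonded to N6. In the alkyne, C5 carries a methyl group, C9 carries the bromine, and the two share a triple bond. Whichever way the molecules meet, C3 and C4 each bond to one alkyne carbon. A ring of five atoms closes: N6, C3, C4, C5 and C9. Two bonds form on each path. C4-N6 drops to a single bond, and the alkyne bond between C5 and C9 drops to a double bond. N6 stays in the ring between C3 and C4 and keeps its methyl group. The phenyl group stays on C4, and the methyl group stays on C5.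

The fork is a matter of orientation, and it decides which alkyne carbon goes to which end. One way is drawn as `C/[N+:6]([CH2-:3])=[CH:4]/c1ccccc1.C[C:5]#[C:9]Br>>C[N:6]1[CH2:3][C:5](C)=[C:9](Br)[C@H:4]1c1ccccc1`. Here C4-C9 forms and C3-C5 forms. The bromine-bearing carbon lands on C4, the carbon with the phenyl group, and the methyl-bearing carbon lands on the methylene carbon. This is the bromo-bearing carbon at substituted carbon path, and its product is `CC1=C(Br)[C@@H](c2ccccc2)N(C)C1`. The other way is drawn as `C/[N+:6]([CH2-:3])=[CH:4]/c1ccccc1.C[C:5]#[C:9]Br>>C[N:6]1[CH2:3][C:9](Br)=[C:5](C)[C@H:4]1c1ccccc1`. Here C4-C5 forms and C3-C9 forms. The bromine-bearing carbon lands on the methylene carbon, and the methyl-bearing carbon lands on C4. This is the bromo-bearing carbon at unsubstituted carbon path, and its product is `C[C:5]1=[C:9](Br)[CH2:3][N:6](C)[C@@H:4]1c1ccccc1`. Keep in mind that C5 is the methyl carbon and C9 the bromine carbon on both paths.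

Open points: How far along is each transition state? How high is each barrier? Do the two forming bonds move evenly on each path? How do the reaction energies compare?

Start at the saddle points. On both paths the reacting atoms form a ring of five atoms at the transition state. One definition for what comes next: by bond order is meant the Wiberg bond order in the IAO basis, by charge the IAO charge, at B3LYP-D3(BJ)/def2-SVP. Where do the two saddle points sit along their paths? The transition state is early in both paths.

Now the heights. The level is ωB97M-V/def2-TZVP//B3LYP-D3(BJ)/def2-SVP in the gas phase, the energies are given in electronic energy and a barrier is counted from the separated molecules, unless something else is named. With that in hand, the barrier in electronic energy above the separated molecules at ωB97M-V/def2-TZVP//B3LYP-D3(BJ)/def2-SVP in the gas phase on the bromo-bearing carbon at unsubstituted carbon path, 1.9 kcal/mol, and that on the bromo-bearing carbon at substituted carbon path, 2.4 kcal/mol, are about the same. Stated as a gap, the barrier in electronic energy above the separated molecules at ωB97M-V/def2-TZVP//B3LYP-D3(BJ)/def2-SVP in the gas phase of the bromo-bearing carbon at substituted carbon path and that of the bromo-bearing carbon at unsubstituted carbon path lie 0.5 kcal/mol apart, which counts as about the same. The verdict on the fork: the bromo-bearing carbon at unsubstituted carbon path and the bromo-bearing carbon at substituted carbon path lie too close to name a winner.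

Next, what sets the two transition states apart. The two paths are about the same in the mean share of their change in bond order that the two forming bonds have made and the charge on C4, all at the transition state. And how evenly do the two forming bonds move on each path? The synchronicity at the transition state of the bromo-bearing carbon at substituted carbon path, 0.94, is larger than that at the transition state of the bromo-bearing carbon at unsubstituted carbon path, 0.79. Does one forming bond lead at the saddle point of the bromo-bearing carbon at substituted carbon path? C3-C5 and C4-C9 are about equally far along at the transition state of the bromo-bearing carbon at substituted carbon path.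

Where does the charge sit on the carbons that are bonding? The calculation has C3 with a charge of -0.28 e at the transition state of the bromo-bearing carbon at substituted carbon path, C9 with a charge of -0.24 e and C5 with a charge of -0.07 e. Turning to the other orientation, the optimised structure has C3 with a charge of -0.26 e at the transition state of the bromo-bearing carbon at unsubstituted carbon path, C9 with a charge of -0.23 e and C5 with a charge of -0.07 e.

Reaction energies next, for the two products drawn at the fork. The reaction energy in electronic energy between the separate, relaxed molecules of the two sides at ωB97M-V/def2-TZVP//B3LYP-D3(BJ)/def2-SVP in the gas phase on the bromo-bearing carbon at unsubstituted carbon path, -92.9 kcal/mol, and that on the bromo-bearing carbon at substituted carbon path, -92.4 kcal/mol, are about the same. A second pair of barriers goes in these notes too: the barrier in electronic energy above the separated molecules at B3LYP-D3(BJ)/def2-SVP in the gas phase on the bromo-bearing carbon at unsubstituted carbon path, -0.9 kcal/mol, and that on the bromo-bearing carbon at substituted carbon path, -0.1 kcal/mol, are about the same.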